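How high is the barrier for carrying the phenyl ring from oxygen to nitrogen in this molecule, and how much does that figure shift from one calculation to another?

Let us begin with the drawing, and with what sits on each reacting atom: `C/[N:7]=[C:5](\c1cccnc1)[O:1][c:8]1ccccc1>>C[N:7]([C:5](c1cccnc1)=[O:1])[c:8]1ccccc1`. Look at the left side. C5 carries a six-membered ring with one nitrogen in it, attached through a ring carbon with one other ring carbon between it and the ring nitrogen. C5 also has a single bond to O1 and a double bond to N7. N7 bears a methyl group, and C5 is its one other neighbour. O1 links C5 to C8, and C8 is the carbon through which the phenyl ring is attached. That phenyl ring has no other substituent. The left-hand compound is an aryl imidate.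

Now look at the right side, where the same atoms are connected differently. N7 has three carbon neighbours: the methyl carbon, C5 and C8. C5 still carries the nitrogen-containing ring and still has N7 as a neighbour, and its link to O1 is now a double bond. O1 has no other neighbour, and the right-hand compound is an amide.

Compare the two drawings and the task of the step becomes clear. One molecule goes in and one isomer comes out. The methyl group stays on N7, and the nitrogen-containing ring stays on C5. The phenyl ring stays whole, and what it exchanges is its partner at C8: oxygen gives way to nitrogen. One bond forms, one bond breaks, and two others change their order, all in the same step. So the question is what this one passage costs.

No structure was relaxed in a solvent: each number there rests on single points at the gas-phase geometries and is set against the gas phase; energies are electronic, at B3LYP-D3(BJ)/def2-SVP, the barrier counted from the minimum at the reactant end of the path; 0.5 kcal/mol or less counts as about the same. For this transfer of the phenyl ring, the calculation finds a barrier of 40.0 kcal/mol in the gas phase. In the conductor-like model acetonitrile lowers the barrier by 1.3 kcal/mol and toluene lowers it by 0.7 kcal/mol. In SMD acetonitrile lowers the barrier by 1.9 kcal/mol and toluene lowers it by 1.4 kcal/mol. For toluene SMD leaves the barrier 0.7 kcal/mol below the conductor-like model's, the larger of the two gaps between the models. The charges are IAO charges. As drawn, O1 is the oxygen, C5 is the carbon bearing the nitrogen-containing ring, N7 is the nitrogen bearing the methyl group and C8 is the attachment carbon of the phenyl ring; C8-N7 forms, C8-O1 breaks, O1-C5 rises to a double bond and C5-N7 drops to a single bond. The labelled atoms bear about as much charge, whatever its sign, at the transition state as at the reactant end of the path. Of every 100 steps computed alike whose labelled atoms bear about as much charge, signs aside, at the transition state, acetonitrile in the conductor-like model lowers the barrier in 46, leaves it about the same in 36 and raises it in 18: this step is one of the 46 with the lower barrier; in SMD acetonitrile lowers this step's barrier.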